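The step is drawn as `C[C@H]1C(=C(C(=O)O)N2[C@H]1[C@@H]([C@@H](C)O)C2=O)S[C@@H]1CN[C@H](CSc2c([c:6]ccn2)OC[CH:4]=[CH2:2])C1>>O1c2[c:6]([C@@H:4]([CH2:2])C1)ccnc2SC[C@H]1NC[C@H](C1)SC1=C(N2C(=O)[C@@H]([C@H]2[C@H]1C)[C@@H](C)O)C(O)=O`. In the reactant, C6 carries the unpaired electron on a pyridine ring. The ring carbon beside C6 bears the ether oxygen of an allyl group, whose chain runs through a methylene to C4 and then to the terminal C2. The next ring carbon, beside the ring nitrogen, holds a sulfur atom that ties the aryl ring to the rest of the molecule, and that remainder is drawn the same on both sides. In kind, the step is a closure of a five-membered ring by an aryl radical onto an allyl group. One bond forms, C4-C6, and it closes a ring made up of C6, the oxygen-bearing ring carbon, the oxygen, the methylene and C4. As drawn, no bond breaks; C2-C4 turns into a single bond, and the unpaired electron stands on C2 in the product. Two questions are open from the structures. How far apart are C4 and C6 at the saddle point, and how long is the allyl double bond there? The optimised structure has C4-C6 at 2.30 Å at the saddle point, set beside C4-C6 measuring 1.52 Å at the end of the path. The allyl double bond appears as C2-C4 measuring 1.33 Å at the reactant end of the path, C2-C4 measuring 1.35 Å in the transition structure and C2-C4 measuring 1.48 Å at the end of the path. How large is the barrier, and where does the step come out? For the energies, the zero is the starting minimum, in gas-phase electronic energy. A neural network potential named OrbMol v2 gave energies and structures. The calculation returns a 2.4 kcal/mol barrier for this closure. For the step as a whole, the computed figure is a reaction energy that comes to -33.3 kcal/mol from one end of the path to the other. The path started from one initial conformer. The potential imitates ωB97M-V with def2-TZVPD.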